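`[Rh+2:3]<-1<-2<-3<-4([O:2]C(=[O:5])C(C)(C)C)(<-[n:1]5c(-c6[cH:6]cccc6)ccc6CCC[C@H](C(N)=O)c65)<-[cH]5[cH]4[cH]1[cH]3[cH-]52`

Look first at what stays put: the cyclopentadienyl ring on Rh3, the pyridine nitrogen N1 on that metal, the amide on the saturated ring and the tert-butyl group on the carboxyl carbon sit on both sides of the step. Here is the step: `[Rh+2:3]<-1<-2<-3<-4([O:2]C(=[O:5])C(C)(C)C)(<-[n:1]5c(-c6[cH:6]cccc6)ccc6CCC[C@H](C(N)=O)c65)<-[cH]5[cH]4[cH]1[cH]3[cH-]52>>[Rh+2:3]<-1<-2<-3<-4<-5(<-[O:2]=C(C(C)(C)C)[OH:5])([c:6]6c(-c7[n:1]5c5c(cc7)CCC[C@@H]5C(N)=O)cccc6)<-[cH]5[cH-]1[cH]4[cH]3[cH]25` The step is a metalation of an aromatic carbon by rhodium, with the proton passed to a bound carboxylate. What sits on the metal? The ligands on Rh3 at the start include cyclopentadienyl and pivalate. At the start C6 touches Rh3, although the drawing gives no bond. In the drawing Rh3-C6 and H6-O5 form while C6-H6 breaks. A neural network potential named OrbMol v2 provided energies and structures.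

The forecaster saw the kind of step, the drawing and a short note on the start, and no number. It took the metal for a cationic, electron-poor centre whose last site was already filled by a weak side-on contact to the aryl C6-H6 unit, and it reasoned that much of the cost of turning the aryl ring and opening the carboxylate had been paid, leaving a modest barrier. It judged the pendant oxygen O5 a strong base, enriched by the tert-butyl group and sitting close to H6, and it pictured a concerted transfer with the metal-carbon bond almost made and the proton about midway between C6 and O5. It thought the ring bearing the amide added a little strain but mainly held the aryl ring in place. For the end, it weighed a strong metal-aryl bond and a new chelate against the charge support lost from the carboxylate, and it settled on a step slightly downhill. At the transition state it pictured the metal-carbon bond as only a little longer than a finished one, and C6-H6 as substantially stretched.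

Now turn to the calculation. How far does the proton travel? C6-H6 is 1.08 Å at the outset and 1.25 Å at the top, and H6-O5 is 1.41 Å at the top and 0.98 Å at the finish. The forecast of 1.34 Å for C6-H6 at the transition state ended up 0.09 Å too long. And what happens at the metal? Rh3-C6 passes from 2.53 Å at the outset to 2.20 Å at the top and to 2.01 Å at the finish, while Rh3-O2 runs from 2.02 Å at the outset to 2.06 Å at the top and to 2.12 Å at the finish. The guess of 2.19 Å for Rh3-C6 at the transition state came out 0.01 Å too short. At the top the angle C6-H6-O5 comes to 167°, and the angle N1-Rh3-C6 is 78° at the top and 80° at the finish.

OrbMol v2 was fitted to ωB97M-V/def2-TZVPD, and a small network trained at that level on similar steps corrected its electronic energies. The system is a singly charged cation, treated without a counterion. Gas-phase electronic energy is meant, measured from the first minimum. You pay a climb of 4.2 kcal/mol to the saddle point. The path started from a single starting conformer. Opening the carboxylate chelate comes before this step and is not in the barrier. On the barrier the forecaster named 10.0 kcal/mol, which is 5.8 kcal/mol too high. Zero-point energy is left out of the electronic energies, and a hydrogen moves in this step. Where does the step end? The step ends 19.1 kcal/mol below its start, leaving a return barrier of 23.3 kcal/mol. The guess of -1.5 kcal/mol for end minus start turned out 17.6 kcal/mol too high. The earlier and later steps of the cycle were left out.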